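The drawn step brings two partners together: `[CH:6](=[CH:5]\c1ccccc1Cl)/[C:9](=O)c1c2cnc(-c3ccccc3)cn2cc1.OCC[S-:3]>>c1n2c(cnc1-c1ccccc1)c(/[C:9]([O-])=[CH:6]\[C@@H:5]([S:3]CCO)c1c(cccc1)Cl)cc2`. The substrate has a carbon-carbon double bond between C5 and C6. C5 bears the chlorophenyl ring, and C6 is joined to the carbonyl carbon C9, which bears the fused bicycle with its phenyl group. The hydroxyethanethiolate carries the formal negative charge on S3. In the product, C5-S3 is a new bond, C6-C5 and the carbonyl double bond fall to single bonds and C9-C6 becomes a double bond, and the formal negative charge stands on the oxygen attached to C9.

As drawn, the step is a conjugate addition of a thiolate to an unsaturated carbonyl compound.

The forecaster had the drawings, the bonds that change, the method and the questions, and no number. The forecaster reasoned that the thiolate would be a very strong nucleophile in the gas phase. The forecaster assumed that ion-dipole attraction would stabilise the two partners before reaction. It reasoned that some of that stabilisation should be given up as charge moved from sulfur onto the substrate, so a barrier should remain. The forecaster judged that the electron-rich fused bicycle would reduce the electrophilicity of the carbonyl group, and that the addition would sacrifice the conjugation between the alkene and the chlorophenyl ring. These features were thought to raise the barrier. Against this, the inductive withdrawal of the chlorine should help, and the forecaster mistakenly held that the electron-poor pyrazine part of the bicycle should share the negative charge, which resonance in the enolate places only on C6 and the oxygen attached to C9. The forecaster reasoned that the transition state should be early to central because the anion is so reactive. The large radius of sulfur should also keep the forming C5-S3 bond long at the saddle point.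

A neural network potential named OrbMol v2 yielded both geometries and energies. The potential approximates ωB97M-V/def2-TZVPD. A small network taught on related steps at the potential's target DFT level corrected geometries and energies alike. Barriers count from the two partners' complex, as gas-phase electronic energy.

For the energy of the whole step, the calculation returns a reaction energy of -3.8 kcal/mol, between the minima at either end. The saddle point stands at an activation barrier of 1.1 kcal/mol. The blind forecast of 6.0 kcal/mol for the barrier came out 4.9 kcal/mol too high. Just one starting conformer and arrangement of the partners was followed.

Charges and Wiberg bond orders stem from GFN2-xTB. The computed saddle point has a C5-S3 bond order of 0.34 in the transition state, beside a C6-C5 bond order of 1.49 and a C9-C6 bond order of 1.21.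

For the bond between sulfur and carbon, the optimised structures have C5-S3 at 1.90 Å at the product end of the path, against a C5-S3 distance of 2.45 Å at the saddle. The guess of 2.45 Å for C5-S3 came out right to the printed digit. Not drawn is a hydrogen bond at all three points, from a hydroxyl hydrogen to S3. In one direction, forward or back, the barrier is near the method's error. The saddle point lies below the separated partners.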